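`CO/[CH:9]=[CH:5]/[CH:2]=[CH:7]/C.N#C[C:3]#[CH:8]`

Start with the ring of six atoms in which the bonds change, C9, C5, C2, C7, C3 and C8, and read it from the reaction as drawn: `CO/[CH:9]=[CH:5]/[CH:2]=[CH:7]/C.N#C[C:3]#[CH:8]>>CO[C@@H:9]1[CH:5]=[CH:2][C@H:7](C)[C:3](C#N)=[CH:8]1`. The step drawn here, read from left to right, is a Diels-Alder reaction with an alkyne as the dienophile.

What do you have on the left? `C/[CH:7]=[CH:2]/[CH:5]=[CH:9]/OC` is an open chain whose four reacting carbons run C9, C5, C2, C7, with double bonds at C9-C5 and C2-C7 and a single bond at C2-C5 between them. Its partner, `[CH:8]#[C:3]C#N`, is a short alkyne with its triple bond at C3-C8. Which groups sit at the reacting atoms? You find a methoxy group on C9, a methyl group on C7 and a cyano group on C3, while C8 bears a hydrogen.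

And on the right? There is one molecule, `CO[C@@H:9]1[CH:5]=[CH:2][C@H:7](C)[C:3](C#N)=[CH:8]1`, a six-membered ring of carbon atoms. Which bonds are new? C7-C3 forms, joining the methyl-bearing end of the chain to the cyano-bearing alkyne carbon. C9-C8 forms as well, joining the methoxy-bearing end to the alkyne carbon with the hydrogen. What is gone? No link between two atoms is cut; what disappears is drawn bond order. C9-C5 drops to a single bond, and so does C7-C2. C3-C8 drops to a double bond, and C2-C5 rises to a double bond. In the product, C9 and C7 are drawn as stereocentres.

In this class two molecules become one; energies, geometries and harmonic frequencies alike come from B3LYP-D3(BJ)/def2-SVP, gas phase; a reaction energy here is the product side's energy less the reactant side's, taken between the separate, relaxed molecules of the two sides; free energies are for ideal gases at 298.15 K, each species at 1 atm. This step's reaction energy: -59.1 kcal/mol in electronic energy, -42.4 kcal/mol in free energy; the correction is +16.7 kcal/mol. Two molecules end as one, so free motion has turned into vibration: the entropy term alone comes to +13.3 kcal/mol; zero-point energy and thermal enthalpy make up the other +3.4 kcal/mol of the correction. Taking every class together, over 22,021 computed steps in which two molecules become one, none larger than 28 non-hydrogen atoms, the corrections have their median at +18.1 kcal/mol; +16.1 kcal/mol to +19.7 kcal/mol holds four in five; a step of an unknown class can go by this: add 18.1 kcal/mol to its electronic reaction energy, give or take 2.0 kcal/mol. That count is mostly of cycloadditions, though, and a whole class of any kind can lie outside its margin, often at about 15 kcal/mol. Narrowed to this class (121 counted steps) the median correction is +16.6 kcal/mol and four in five fall between +15.6 kcal/mol and +19.0 kcal/mol; this step's own correction lies inside that range. The class's rule gives a further step's reaction energy in free energy as its electronic reaction energy plus 16.6 kcal/mol, give or take 2.4 kcal/mol, as far as that range reaches from the median; what the margin covers is the correction's spread, not the error of a reaction energy. Here the rule by the count of molecules yields -41.0 kcal/mol and the calculation -42.4 kcal/mol: a gap of 1.4 kcal/mol, inside that rule's margin of 2.0 kcal/mol. By the class's rule the estimate is -59.1 kcal/mol plus 16.6 kcal/mol, or -42.5 kcal/mol: a gap of 0.1 kcal/mol to the computed -42.4 kcal/mol, inside that rule's margin of 2.4 kcal/mol; here the class's rule comes nearer.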